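Two bonds have to be made in `CC(C)/[CH:3]=[S+:1]/[O-:6].C1COC([C:4]#[CH:5])O1>>CC(C)[C@@H:3]1[S:1][O:6][CH:5]=[C:4]1C1OCCO1`: C3-C4 and O6-C5. Nothing is drawn as broken outright. C3-S1 drops to a single bond. C4-C5 starts as the triple bond of `C#CC1OCCO1` and stands as a double bond in `CC(C)[C@@H]1SOC=C1C1OCCO1`.

Take the atoms one at a time, trusting only what the drawing shows. In `CC(C)/[CH:3]=[S+:1]/[O-:6]`, C3 carries a hydrogen and the isopropyl group and is joined to S1, which carries O6; S1 bears the formal positive charge and O6 the formal negative one. In the alkyne, C5 is the terminal carbon with its hydrogen, and C4 carries the ring with two oxygens. That ring has five atoms and is drawn alike on both sides of the arrow. On the right, C3, S1, O6, C5 and C4 form a new ring of five atoms, with the isopropyl group on C3 and the old ring on C4.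

As drawn, from left to right, this step is a 1,3-dipolar cycloaddition of a sulfine (a thiocarbonyl oxide) to an alkyne.

The path itself now has to be walked, and two conventions come with it. Energies are given in electronic energy at B3LYP-D3(BJ)/def2-SVP in the gas phase, unless something else is named, and a barrier is counted from the complex of the two partners. The bond orders are of Wiberg's kind, in the IAO basis and the charges are IAO charges.

Start with the gaps between C3 and C4 and between O6 and C5: how wide are they on the way up? 25% into the stretch of the path in which the bonds change, the electronic energy at B3LYP-D3(BJ)/def2-SVP in the gas phase stands at 14.7 kcal/mol above the complex of the two partners; C3-C4 is 2.44 Å long (bond order 0.16), O6-C5 is 2.26 Å long (0.17).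

Where on the path, then, is the transition state? The transition state lies at 40% of the stretch of the path in which the bonds change. How high does that point stand? At that saddle point the calculation finds a barrier of 17.0 kcal/mol in electronic energy above the complex of the two partners at B3LYP-D3(BJ)/def2-SVP in the gas phase. A sceptic asks for a second method on the same structures, and that one gives a barrier of 24.4 kcal/mol in electronic energy above the complex of the two partners at ωB97M-V/def2-TZVP//B3LYP-D3(BJ)/def2-SVP in the gas phase.

Which of the two new bonds has come further at that point, C3-C4 or O6-C5? At the transition state, C3-C4 and O6-C5 are about equally far along. And by bond order, how far have they come? The two forming bonds have made 30% of their change in bond order at the transition state, on average: by that measure (under 40% early, over 60% late) it is early; where it lies on the way, in per cent of the stretch, is another measure. Do they move one after the other across the whole stretch, or as a pair? Along the path C3-C4 and O6-C5 change together. The path runs in one stage.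

Past the saddle point, how short have C3-C4 and O6-C5 become? 74% into the stretch of the path in which the bonds change, the electronic energy at B3LYP-D3(BJ)/def2-SVP in the gas phase stands at 8.5 kcal/mol below the complex of the two partners; C3-C4 is 1.90 Å long (bond order 0.80), O6-C5 is 1.67 Å long (0.84). At 74% of that stretch the path is not yet at its end: the energy there lies 52.8 kcal/mol above the minimum at the product end of the path. For the step as a whole, the calculation gives a reaction energy in electronic energy between the minima at the two ends of the path at B3LYP-D3(BJ)/def2-SVP in the gas phase that comes to -61.3 kcal/mol. The def2-SVP basis is too small for the bonds of oxidised sulfur. With the geometries unchanged, a better level, ωB97M-V/def2-TZVP, gives this step a reaction energy of -51.4 kcal/mol.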